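`CC(=O)[N-:5][N+:8](C)=[CH2:1].N#CC[C:3]#[CH:9]>>CC(=O)[N:5]1[N:8](C)[CH2:1][C:3](CC#N)=[CH:9]1`

`CC(=O)[N-:5][N+:8](C)=[CH2:1].Clc1cccc([C:3]#[CH:9])c1>>CC(=O)[N:5]1[N:8](C)[CH2:1][C:3](c2cccc(Cl)c2)=[CH:9]1`

As drawn, from left to right, either reaction is a 1,3-dipolar cycloaddition of an azomethine imine to an alkyne.

The azomethine imine is the same molecule in the cyanomethyl member and the 3-chlorophenyl member. It is a chain of C1, N8 and N5, with a methylene end at C1. N8 carries a methyl group and the positive formal charge, and N5 carries an acetyl group and the negative formal charge. C1 and N8 are joined by a double bond. The partner in each member is a terminal alkyne, with its triple bond between C3 and C9 and a hydrogen on C9.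

The bond changes are the same in both reactions. C1-C3 forms, and N5-C9 forms. C1-N8 drops to a single bond, and C3-C9 goes from a triple to a double bond. No bond breaks.

The one group that is changed stands directly on C3, an atom that gains a bond. In the cyanomethyl member it is a methylene carbon carrying a cyano group. In the 3-chlorophenyl member it is a benzene ring joined to C3, with chlorine at the third ring position, counted from that junction.

Each neutral product holds one five-membered ring with two adjacent nitrogen atoms. The ring runs through N5, N8, C1, C3 and C9, with its double bond between C3 and C9 and the changed group on C3.

All barriers here are electronic energies from one level, B3LYP-D3(BJ)/def2-SVP; no lower barrier is named where the two lie within 1.0 kcal/mol; either member's barrier starts from the separated molecules; one set of geometries, from the gas phase, serves both media.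

In the gas phase, the cyanomethyl member has a barrier of 6.1 kcal/mol and the 3-chlorophenyl member one of 7.6 kcal/mol: the two lie 1.5 kcal/mol apart, and the cyanomethyl member has the lower barrier.

In a conductor-like polarizable continuum model of acetonitrile one finds a barrier of 9.8 kcal/mol for the cyanomethyl member and of 10.1 kcal/mol for the 3-chlorophenyl member: 0.3 kcal/mol apart, and so too close to call.

With the change of medium the cyanomethyl member's barrier moves by +3.7 kcal/mol and the 3-chlorophenyl member's by +2.5 kcal/mol: the gap (the 3-chlorophenyl member's barrier less the cyanomethyl member's) goes from +1.5 kcal/mol to +0.3 kcal/mol and so moves by 1.2 kcal/mol.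

Taking the counted pairs of the class together, 150 pairs of 171 reactions, the same change of medium moves a barrier by 3.3 kcal/mol in the median and a pair's gap by 0.6 kcal/mol, sizes without sign; eight of ten gaps move by 1.2 kcal/mol or less; where the gap is called in the gas phase, in 104 pairs, the order holds in the conductor-like model of acetonitrile in 83, turns in none and is too close to call in 21; the class's count takes in this pair too.

As for a further pair of this class, the estimate of the gap in the conductor-like model of acetonitrile is the gap in the gas phase, to within 1.2 kcal/mol in eight cases of ten; a barrier by itself moves by 3.3 kcal/mol in the median, at least twice as far as a gap (0.6 kcal/mol); how true the continuum model is lies outside these numbers.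

With 1.2 kcal/mol, the move of this pair's gap lies within the allowance of 1.2 kcal/mol; and the order that is called in the gas phase cannot be called in the conductor-like model of acetonitrile.

How often such an estimate holds was counted on some computed cases of the class; for further cases it may hold less often.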